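`c1ccc(S[C:1]([O:3][CH2:4][CH:7]=[CH2:5])=[S:2])nc1`

How can one saddle point have several barriers, and which number do I mean when I say "the barrier"?

The bond S2-C5 has to form and the bond O3-C4 has to break on the way through `c1ccc(S[C:1]([O:3][CH2:4][CH:7]=[CH2:5])=[S:2])nc1>>c1ccc(S[C:1](=[O:3])[S:2][CH2:5][CH:7]=[CH2:4])nc1`. As drawn, from left to right, this step is a concerted [3,3] rearrangement of an O-allylic thiono compound to the S-allylic thiolo compound. Read the two sides against each other and more changes appear in the same step: C1-O3 rises to a double bond, S2-C1 drops to a single bond, C4-C7 rises to a double bond and C7-C5 drops to a single bond. The three carbons of the allyl chain therefore end up attached to S2 through C5, the opposite end from the one that left O3. At the transition state the reacting atoms form a ring of six atoms, in the chair shape.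

That gives us one saddle point and several questions, so let us take them patiently. How high does it stand above the reactant? How far does that height move from one kind of energy to the next? What becomes of it on the same geometries at other levels? Where does the step end?

A height needs a convention before it means anything: the level here is ωB97M-V/def2-TZVP//B3LYP-D3(BJ)/def2-SVP in the gas phase and the kind of energy electronic energy, save where another is named; a barrier is measured from the reactant at its lowest located minimum. On that footing the calculation finds a barrier of 27.6 kcal/mol above the reactant at its lowest located minimum, in electronic energy at ωB97M-V/def2-TZVP//B3LYP-D3(BJ)/def2-SVP in the gas phase.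

Now walk along the kinds of energy, one at a time. The next stop on the line is a barrier of 26.2 kcal/mol above the reactant at its lowest located minimum, in electronic energy with zero-point energy at ωB97M-V/def2-TZVP//B3LYP-D3(BJ)/def2-SVP in the gas phase.

The enthalpy of activation is the enthalpy of the saddle point minus that of the reactant, a heat term that contains the zero-point energy and the thermal motion of the molecule. For our step the climb comes out as a barrier of 26.0 kcal/mol above the reactant at its lowest located minimum, in enthalpy at ωB97M-V/def2-TZVP//B3LYP-D3(BJ)/def2-SVP in the gas phase. The same comparison can also be made where the geometries were optimised: at B3LYP-D3(BJ)/def2-SVP in the gas phase, enthalpy in place of electronic energy lowers the barrier, counted from the reactant at its lowest located minimum, by 1.6 kcal/mol.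

Free energy comes next, with a barrier of 26.8 kcal/mol above the reactant at its lowest located minimum, in free energy (harmonic, 1 atm) at ωB97M-V/def2-TZVP//B3LYP-D3(BJ)/def2-SVP in the gas phase. At B3LYP-D3(BJ)/def2-SVP in the gas phase, free energy (harmonic, 1 atm) in place of electronic energy moves the barrier, counted from the reactant at its lowest located minimum, by 0.8 kcal/mol, which counts as about the same. The low modes are the next choice, and with them the climb comes out as a barrier of 26.5 kcal/mol above the reactant at its lowest located minimum, in free energy (low modes after Grimme, 1 atm) at ωB97M-V/def2-TZVP//B3LYP-D3(BJ)/def2-SVP in the gas phase. The standard state is the final choice on this line, which brings a barrier of 26.8 kcal/mol above the reactant at its lowest located minimum, in free energy (harmonic, 1 M) at ωB97M-V/def2-TZVP//B3LYP-D3(BJ)/def2-SVP in the gas phase. Both choices made at once give a barrier of 26.5 kcal/mol above the reactant at its lowest located minimum, in free energy (low modes after Grimme, 1 M) at ωB97M-V/def2-TZVP//B3LYP-D3(BJ)/def2-SVP in the gas phase.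

Now hold the structures still and change the method that prices them. With the saddle point and the minima on both sides kept as optimised at B3LYP-D3(BJ)/def2-SVP, the barrier in electronic energy above the reactant at its lowest located minimum in the gas phase comes to 22.8 kcal/mol at B3LYP-D3(BJ)/def2-SVP, 28.3 kcal/mol at M06-2X/6-31G(d), 26.0 kcal/mol at PBE0-D3(BJ)/def2-SVP and 27.6 kcal/mol at ωB97M-V/def2-TZVP. Two of these can be read as shifts. Set against B3LYP-D3(BJ)/def2-SVP, M06-2X/6-31G(d)//B3LYP-D3(BJ)/def2-SVP raises the barrier, counted from the reactant at its lowest located minimum, by 5.5 kcal/mol, both in electronic energy in the gas phase. Likewise, set against B3LYP-D3(BJ)/def2-SVP, PBE0-D3(BJ)/def2-SVP//B3LYP-D3(BJ)/def2-SVP raises the barrier, counted from the reactant at its lowest located minimum, by 3.2 kcal/mol, both in electronic energy in the gas phase.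

That leaves the far side of the saddle point, the product `C=CCSC(=O)Sc1ccccn1`. The path ends in a -12.4 kcal/mol reaction energy between the minima at the two ends of the path, in electronic energy at B3LYP-D3(BJ)/def2-SVP in the gas phase. The step has a -12.7 kcal/mol reaction energy between the minima at the two ends of the path, in electronic energy at ωB97M-V/def2-TZVP//B3LYP-D3(BJ)/def2-SVP in the gas phase.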